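`Fc1cc(c(cc1)[O:1][c:4]1[c:10]([cH:9]c(cc1)S(=O)(=O)C)-[c:6]1[c:8]2[cH:5]c(C(=O)N)[nH]c2c(=O)n(C)[cH:7]1)F`

Beside the bond C10-C6 of this compound sit two ring systems, a benzene ring carrying a difluorophenoxy ether and a methylsulfonyl group, and a six-membered lactam fused to a five-membered ring that bears a primary amide: `Fc1cc(c(cc1)[O:1][c:4]1[c:10]([cH:9]c(cc1)S(=O)(=O)C)-[c:6]1[c:8]2[cH:5]c(C(=O)N)[nH]c2c(=O)n(C)[cH:7]1)F`

No bond forms or breaks: this is a rotation about the bond linking two aromatic rings, through the flat form. Around C10-C6, C8 belongs to a fused ring, C7 bears a hydrogen, C4 bears an ether oxygen and C9 bears a hydrogen. The methyl group sits on the lactam nitrogen, the carbonyl of that lactam stands beside the ring fusion, and the hydrogen H5 lies on the five-membered ring next to C8. Behind the energies and geometries stands a neural network potential, OrbMol v2.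

Reading only the drawing, the forecaster treated the compound as a singly ortho-substituted biaryl with a somewhat enlarged second contact, the aryloxy oxygen O1 being the one large group on the benzene ring and H9 a plain hydrogen. On the bicyclic side it took H5 for a peri-like hydrogen, splayed outward by the five-membered ring and thus less intrusive than a true peri hydrogen in a fused system of two six-membered rings. In the flat form, it reasoned, O1 pressed against H7 while H9 pressed against H5. The first contact seemed eased, as H7 stood next to the lactam nitrogen and was polarised enough to tolerate the oxygen and even attract it weakly, while the ether oxygen was small and its difluorophenyl group could swing away from the crowded region. The second contact looked like an ordinary clash between hydrogens, relieved by angle opening at C6 and C10. Conjugation across the bond was judged to give the flat form some help, and the start was thought to lose any favourable contact between the difluorophenoxy ring and the bicyclic face. On these grounds the forecaster settled on a moderate barrier and a start well twisted out of the flat form.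

At the transition state C4 faces C7 and C9 faces C8. At the saddle point the angle between the two ring planes comes to 1°; it is about 45° in the form it leaves and about 45° in the form it reaches. The guess for the twist at the start, 55°, lay about 10° too wide. The torsion C4-C10-C6-C8 measures 179° in the transition state. Two contacts mark the saddle point. At the saddle point, where C4 meets C7, O1···H7 is down to 1.99 Å; at the saddle point, where C9 meets C8, H9···H5 is down to 1.69 Å. Two further geometric readings complete the picture. In the form it leaves C10-C6 is 1.48 Å, at the saddle point 1.49 Å, in the form it reaches 1.48 Å. The angle C9-C10-C6 runs from 119° through 119° at the transition state to 120°.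

The energies come next. The scale is gas-phase electronic energy, from the starting minimum, unless said otherwise. The passage costs a climb of 6.5 kcal/mol in electronic energy to the saddle point. The path was followed from one initial conformer. On the barrier in electronic energy the forecaster named 6.0 kcal/mol, which is 0.5 kcal/mol too low. The potential was fitted to ωB97M-V in def2-TZVPD. The step ends 2.1 kcal/mol above its start in electronic energy. In free energy at 298 K, end minus start is 1.9 kcal/mol. Thermal corrections give a barrier of 7.4 kcal/mol in free energy at 298 K, low modes after Grimme. The profile also holds a return barrier of 4.4 kcal/mol in electronic energy. Only this passage was computed, not the one that brings C4 past C8.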